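`FC(F)c1cc[c:9]([N:1]=[N+:2]=[N-:7])[n:4]c1`

The azide chain N1, N2, N7 hangs on C9 in `FC(F)c1cc[c:9]([N:1]=[N+:2]=[N-:7])[n:4]c1>>FC(F)c1cc[c:9]2[n:1][n:2][n:7][n:4]2c1`, and C9 stands next to the ring nitrogen N4. The difluoromethyl group sits on the ring carbon para to C9 and meta to N4. That carbon is none of the reacting atoms.

The step drawn here, read from left to right, is an azide-tetrazole ring closure.

Which bond is new? N4-N7 forms, and it joins the end of the chain to the ring nitrogen. No bond is drawn as breaking. The product carries a five-membered ring of four nitrogens and one carbon, fused to the six-membered ring.

How hard should this closure be? The forecaster reasoned that the azide would have to bend out of its linear shape, at a cost in energy. It expected that the lone pair on N4 would have to aim at N7, with ring and azide coplanar. The forecaster assumed that the reactant would also have to rotate its azide toward N4, and that this would add to the barrier. The difluoromethyl group was expected to draw electron density from the ring, which should weaken N4 as a donor and make the closure harder.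

And what should the step end in? The forecaster reasoned that the product would gain stabilisation in its new ring and give up the azide cumulene. It thought that the tetrazole would end up below the azide, though the substituent should erode that advantage.

How high is the barrier, then? Unless something else is named, an energy here is an electronic energy at ωB97M-V/def2-TZVP on geometries from B3LYP-D3(BJ)/def2-SVP in the gas phase, and a barrier is counted from the reactant at its lowest located minimum. On that footing the calculation arrives at a barrier of 19.8 kcal/mol in electronic energy above the reactant at its lowest located minimum at ωB97M-V/def2-TZVP//B3LYP-D3(BJ)/def2-SVP in the gas phase. Concerning the climb, the blind forecast of 22.0 kcal/mol for the barrier in electronic energy above the reactant at its lowest located minimum at ωB97M-V/def2-TZVP//B3LYP-D3(BJ)/def2-SVP in the gas phase came out 2.2 kcal/mol too high.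

From where else can the count begin? The path has a starting point of its own, and that start yields a barrier of 20.4 kcal/mol in electronic energy above the minimum at the reactant end of the path at ωB97M-V/def2-TZVP//B3LYP-D3(BJ)/def2-SVP in the gas phase.

What do other levels make of the same structures? Keeping the structures of the saddle point and of the minima on both sides as B3LYP-D3(BJ)/def2-SVP gave them, the barrier in electronic energy above the reactant at its lowest located minimum in the gas phase is 21.0 kcal/mol at B3LYP-D3(BJ)/def2-SVP, 22.6 kcal/mol at M06-2X/6-311+G(d,p), 21.3 kcal/mol at PBE0-D3(BJ)/def2-SVP, 21.3 kcal/mol at ωB97X-D/def2-TZVP and 19.8 kcal/mol at ωB97M-V/def2-TZVP.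

Each of these levels can also be set against the one that supplied the geometries. In electronic energy in the gas phase, the change from B3LYP-D3(BJ)/def2-SVP to M06-2X/6-311+G(d,p)//B3LYP-D3(BJ)/def2-SVP raises the barrier, counted from the reactant at its lowest located minimum, by 1.6 kcal/mol. Likewise, in electronic energy in the gas phase, the change from B3LYP-D3(BJ)/def2-SVP to PBE0-D3(BJ)/def2-SVP//B3LYP-D3(BJ)/def2-SVP moves the barrier, counted from the reactant at its lowest located minimum, by 0.3 kcal/mol, which counts as about the same. For the third comparison, in electronic energy in the gas phase, the change from B3LYP-D3(BJ)/def2-SVP to ωB97X-D/def2-TZVP//B3LYP-D3(BJ)/def2-SVP moves the barrier, counted from the reactant at its lowest located minimum, by 0.3 kcal/mol, which counts as about the same.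

Where does the step lead? The path has a reaction energy of 2.4 kcal/mol in electronic energy between the minima at the two ends of the path at B3LYP-D3(BJ)/def2-SVP in the gas phase. It also has a reaction energy of -3.3 kcal/mol in electronic energy between the minima at the two ends of the path at ωB97M-V/def2-TZVP//B3LYP-D3(BJ)/def2-SVP in the gas phase. The step has a reaction energy of -3.7 kcal/mol in electronic energy between the separate, relaxed molecules of the two sides at ωB97M-V/def2-TZVP//B3LYP-D3(BJ)/def2-SVP in the gas phase. The blind forecast of -3.0 kcal/mol for the reaction energy in electronic energy between the separate, relaxed molecules of the two sides at ωB97M-V/def2-TZVP//B3LYP-D3(BJ)/def2-SVP in the gas phase came out 0.7 kcal/mol too high, which counts as a hit.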